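`C[Si](C)(C)[CH:2]=[N+:9]=[N-:7].C[C:3]1=[CH:4]C1`

I start with the ring. Five atoms take part: C2, N9 and N7 from one molecule, C4 and C3 from the other. I trace it as C2, N9, N7, C4, C3 and back to C2.

Now the molecules. The first partner is `C[Si](C)(C)[CH:2]=[N+:9]=[N-:7]`. C2 carries the trimethylsilyl group and one hydrogen. It is drawn with a double bond to N9. N9 bears the formal positive charge, and N7 at the end bears the negative one. The other partner is `C[C:3]1=[CH:4]C1`, a three-membered ring with one double bond. C3 holds the methyl group. C4 holds a hydrogen. The remaining ring carbon is a methylene and takes no part.

The product is `C[Si](C)(C)[C@H:2]1[N:9]=[N:7][C@H:4]2C[C@@:3]12C`. I read off what has to happen. C2-C3 forms. N7-C4 forms. That makes two new bonds, and they join the two molecules into a bicycle. C2-N9 drops to a single bond. C3-C4 drops to a single bond, and the three-membered ring stays closed around it. The two nitrogens are drawn with a double bond on both sides, and I leave that bond alone.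

My questions are these. Where do the atoms stand at the reactant end of the path? How high is the climb? Where on the path does the top lie? How far have the two new bonds come on the product side?

I need conventions. For the energies, the level is B3LYP-D3(BJ)/def2-SVP in the gas phase and the energies are given in electronic energy, unless something else is named; a barrier is counted from the complex of the two partners. For the bonds, by bond order is meant the Wiberg bond order in the IAO basis, by charge the IAO charge.

I begin at the reactant end and look at the two gaps that must close, carbon to carbon and nitrogen to carbon. In the calculation, at 4% of the stretch of the path in which the bonds change the electronic energy at B3LYP-D3(BJ)/def2-SVP in the gas phase is 8.4 kcal/mol above the complex of the two partners, with C2-C3 at 2.62 Å (bond order 0.07), N7-C4 at 2.60 Å (0.06).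

Next I want the location of the top. The computed path answers: the transition state comes at 32% of the stretch of the path in which the bonds change. I add the verdict on its position: judged by how far the bond changes have come, the transition state is early.

I note the shape of the path as well: the path has a single stage.

What does each new bond do on its way? For the carbon-carbon contact, C2-C3 reaches half of its change at 44% of the stretch of the path in which the bonds change. For the nitrogen-carbon contact, N7-C4 reaches half of its change at 51% of that stretch.

Now I move past the top, toward the product. The same two distances are what I watch, along with the energy. There, at 76% of the stretch of the path in which the bonds change the electronic energy at B3LYP-D3(BJ)/def2-SVP in the gas phase is 15.7 kcal/mol below the complex of the two partners, with C2-C3 at 1.72 Å (bond order 0.88), N7-C4 at 1.90 Å (0.76).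

That leaves the height of the climb. The path's own top amounts to a 15.1 kcal/mol barrier in electronic energy above the complex of the two partners at B3LYP-D3(BJ)/def2-SVP in the gas phase. On the same geometries, the second method yields an 18.0 kcal/mol barrier in electronic energy above the complex of the two partners at ωB97M-V/def2-TZVP//B3LYP-D3(BJ)/def2-SVP in the gas phase.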